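What does this step do to its atoms, and what becomes of its barrier when the calculation is changed?

Start with the groups that sit on and next to the reacting atoms, as the reaction is drawn: `CO[B:1](OC)[CH2:8][C:9](c1ccc([N+](=O)[O-])cc1)=[O:2]>>CO[B:1](OC)[O:2][C:9](c1ccc([N+](=O)[O-])cc1)=[CH2:8]`. In the reactant, boron B1 carries three groups: two methoxy groups, bonded through their oxygens, and the methylene carbon C8. C8 has two hydrogens and links B1 to the carbonyl carbon C9. C9 is double-bonded to O2 and also bears a benzene ring, and that ring has a nitro group at the position para to C9. O2 is bonded to C9 alone. The two structures are isomers: one molecule stands on each side, with the same atoms. The formal charges on either side are those of the nitro group, positive on its nitrogen and negative on one of its oxygens.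

The step drawn here, read from left to right, is a 1,3-shift of boron from carbon to oxygen in an alpha-boryl ketone.

The reacting atoms are B1, C8, C9 and O2, and four bonds among them change. B1-O2 forms, and B1-C8 breaks. C8-C9 rises to a double bond. C9-O2 drops to a single bond. The two methoxy groups stay on B1, and the benzene ring with its nitro group stays on C9.

What is new in the product is the link from boron to oxygen and the carbon-carbon double bond: B1 now bears O2 in place of C8, O2 joins B1 to C9, and C8 is a methylene end on the double bond to C9.

The geometries come from B3LYP-D3(BJ)/def2-SVP; the barriers, electronic energies in the gas phase, count from the reactant at its lowest located minimum. At M06-2X/def2-TZVP this step's barrier is 27.3 kcal/mol, at ωB97M-V/def2-TZVP 27.8 kcal/mol: a move by +0.5 kcal/mol. That move has a median of +0.5 kcal/mol in its class (41 steps computed alike) and runs from +0.1 kcal/mol to +1.0 kcal/mol in eight of ten: this step lies inside that span. The class's median move, +0.5 kcal/mol, is small: what counts on a next step of this class computed alike is the allowance: the barrier at M06-2X/def2-TZVP with the median added came within 0.5 kcal/mol of the barrier at ωB97M-V/def2-TZVP in eight of ten or more of these steps. For this step too the sum came within the allowance: 27.8 kcal/mol, 0.0 kcal/mol from its barrier at ωB97M-V/def2-TZVP; without the median added the miss is 0.5 kcal/mol; this step is itself among the 41 steps counted.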